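How does this hydroxy amide come apart into propene and carbamic acid, and what barrier does the calculation give for that step?

Let us start from the drawing, `C[C@@H:9]([OH:7])[CH2:6][C:4](N)=O>>C[CH:9]=[CH2:6].N[C:4](=O)[OH:7]`, where C9, a stereocentre as drawn, carries a hydroxyl group, a methyl group and a hydrogen, and its neighbour C6, a methylene carbon, links it to C4, the carbon of the primary amide group. A carbon-oxygen bond forms, a carbon-carbon bond breaks, a carbon-oxygen bond breaks and a carbon-carbon single bond becomes a double bond: this pattern the step shares with the other members of its class, steps that start from one molecule, all from two public data sets, all recomputed alike. Of a structure only the changing bonds, and which of them have an atom in common, decide on membership; 10 non-hydrogen atoms is the largest member's size.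

One molecule gives two here. In the reactant, the hydroxyl oxygen O7 reaches the amide carbon C4 through the chain of C9 and C6. C9-O7 breaks, and the same oxygen becomes bonded to the amide carbon as C4-O7 forms. C6-C4 breaks, which cuts the chain between the methylene carbon and the amide carbon. C9-C6 rises to a double bond. At the saddle point, C4, O7, C9 and C6 form a ring of four atoms. The products hold two new features: the double bond of propene, with C9 bearing the methyl group and one hydrogen and C6 bearing two hydrogens, and the C4-O7 bond of carbamic acid, where C4 bears the amino group, the carbonyl oxygen and the hydroxyl group.

Both barriers are electronic energies in the gas phase, counted from the minimum at the reactant end of the path, on geometries from B3LYP-D3(BJ)/def2-SVP. This step's barrier reads 73.6 kcal/mol at B3LYP/def2-SVP and 73.4 kcal/mol at B3LYP-D3(BJ)/def2-SVP, a move by -0.2 kcal/mol. Of its class 343 steps are computed alike: for them that move has a median of -0.1 kcal/mol, and eight of ten lie between -0.8 kcal/mol and +0.4 kcal/mol: this step lies inside that span. In the median the class hardly moves, by -0.1 kcal/mol: what matters is the allowance; take the barrier at B3LYP/def2-SVP of a next step computed alike and add the median of its class; the barrier at B3LYP-D3(BJ)/def2-SVP should lie within 0.7 kcal/mol of that: in the class itself that held for eight of ten or more of the steps. If nothing is added, this step's barrier at B3LYP/def2-SVP is 0.2 kcal/mol off the one at B3LYP-D3(BJ)/def2-SVP; with the median added the sum reads 73.5 kcal/mol and misses by 0.1 kcal/mol: within the allowance. This step is one of the 343 steps counted.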